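Which bonds have to be made and which broken can be read from the atom labels of the reaction as drawn: `[CH:7]#[N+:3][CH2-:9].CN(c1ccccc1)[C:8]#[N:4]>>CN(c1ccccc1)[C:8]1=[N:4][CH2:9][N:3]=[CH:7]1`. As drawn, from left to right, this step is a 1,3-dipolar cycloaddition of a nitrile ylide to a cyano group. Two bonds have to be made, C7-C8 and C9-N4, and no atom leaves either molecule. No two atoms bonded on the left are parted on the right; what is lost there is bond multiplicity. On the left stand two molecules. The ylide, `[CH:7]#[N+:3][CH2-:9]`, is a chain of three heavy atoms: C7, a carbon with one hydrogen, is triply bonded to N3, which bears the formal positive charge, and C9 is a methylene end with the formal negative charge. The partner, `CN(c1ccccc1)[C:8]#[N:4]`, has a cyano group, C8 triply bonded to N4, on a nitrogen that bears a methyl and a phenyl group. That nitrogen on C8 is the one group other than hydrogen at the atoms that join. On the right stands a single molecule, `CN([C:8]1=[N:4][CH2:9][N:3]=[CH:7]1)c1ccccc1`, with a ring of five atoms, two of them nitrogen, and no formal charge. The new bond C7-C8 joins the ylide's carbon with one hydrogen to the cyano carbon, and the new bond C9-N4 joins the methylene end to the cyano nitrogen. C8-N4, a triple bond on the left, is drawn as a double bond on the right. The carbon-nitrogen triple bond of the ylide is also drawn double in the product. The geometries, the harmonic frequencies and the energies all come from one level, B3LYP-D3(BJ)/def2-SVP in the gas phase; throughout this class two molecules become one; both reaction energies are differences between the separate, relaxed molecules of the two sides, product side less reactant side; free energies are for ideal gases at 298.15 K, each species at 1 atm. A correction of +18.7 kcal/mol leads from this step's reaction energy of -68.6 kcal/mol in electronic energy to -49.9 kcal/mol in free energy. The entropy term alone comes to +14.4 kcal/mol: the product is one molecule where two moved and turned freely, and that motion is now vibration; zero-point energy and thermal enthalpy make up the other +4.3 kcal/mol of the correction. Taking every class together, over 22,021 computed steps in which two molecules become one, none larger than 28 non-hydrogen atoms, around a median of +18.1 kcal/mol, four in five of the corrections lie from +16.1 kcal/mol to +19.7 kcal/mol; so a step of no known class is estimated by its electronic reaction energy plus 18.1 kcal/mol, with 2.0 kcal/mol as the margin. That count is mostly of cycloadditions, though, and a whole class of any kind can lie outside its margin, often at about 15 kcal/mol. Narrowed to this class (39 counted steps) the median correction is +18.8 kcal/mol and four in five fall between +18.3 kcal/mol and +19.8 kcal/mol; the step told here stands inside that range. Knowing the class sharpens the estimate: add 18.8 kcal/mol to the electronic reaction energy of a further step to reach the one in free energy, margin 1.0 kcal/mol (how far that range reaches from its median); the two margins come from how far the corrections scatter; the error of the level itself is in neither. On this step, by the count of molecules alone, -68.6 kcal/mol plus 18.1 kcal/mol gives -50.5 kcal/mol, 0.6 kcal/mol from the computed -49.9 kcal/mol: inside the count's margin of 2.0 kcal/mol. The class's rule on this step: -68.6 kcal/mol plus 18.8 kcal/mol gives -49.8 kcal/mol, 0.1 kcal/mol from the computed -49.9 kcal/mol, inside the class's margin of 1.0 kcal/mol; on this step the class's rule is the closer of the two.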